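How high is the barrier for `Clc1cccc([C:2]2=[C:3](Cl)[C@@H:8]3CC[C@H:6]2[C:4]3=[O:7])c1>>[O+:7]#[C-:4].Clc1cccc([C:2]2=[CH:6]CC[CH:8]=[C:3]2Cl)c1`, and what happens to the bonds on the way?

Start with the bonds. Two bonds break, C8-C4 and C6-C4, and both of them end on the same carbon, C4. No new connection between separate atoms forms in this step. What is made is bond order. C8-C3 rises to a double bond, C2-C6 rises to a double bond, and C3-C2 drops to a single bond. C4-O7, a double bond in the reactant, rises to a triple bond in the small product.

Now look at the reactant as drawn. C2, C3, C8, C6 and two methylene groups make a six-membered ring, and C4 spans that ring from C8 to C6 as a one-carbon bridge carrying O7. Each of the two bridgehead atoms, C8 and C6, holds one hydrogen. Count around through C4 and you find two five-membered rings as well: one runs through C2 and C3, the other through the two methylene groups. C3 carries a chlorine, and C2 carries a phenyl ring with a chlorine at its meta position.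

Then read the product side. C4 is bonded to C8, C6 and O7 alone, so the breaking of C8-C4 and C6-C4 frees C4 and O7 as carbon monoxide. What stays behind is the six-membered ring, now with two double bonds, C8-C3 and C2-C6, joined through C3-C2. The chlorine stays on C3, the phenyl ring stays on C2, and the two methylene groups stand as they were. One molecule has become two, in one reaction step, with one saddle point between the minima at its two ends. The height of that saddle point is what you asked about.

No structure was relaxed in a solvent: each number there rests on single points at the gas-phase geometries and is set against the gas phase; energies are electronic, at B3LYP-D3(BJ)/def2-SVP, the barrier counted from the minimum at the reactant end of the path; 0.5 kcal/mol or less counts as about the same. For this step the calculation gives a barrier of 35.7 kcal/mol in the gas phase. The conductor-like model raises the barrier by 1.3 kcal/mol in acetonitrile and raises it by 0.8 kcal/mol in toluene. SMD raises the barrier by 2.4 kcal/mol in acetonitrile and raises it by 2.0 kcal/mol in toluene. The two continuum models part most for toluene: SMD gives a barrier 1.2 kcal/mol higher than the conductor-like model. By charge is meant the IAO charge. The labelled atoms are the ring carbons C2, C3, C6 and C8, the bridge carbon C4 and its oxygen O7, and at them C8-C4 and C6-C4 break, C8-C3 and C2-C6 rise to double bonds, C3-C2 drops to a single bond and C4-O7 rises to a triple bond. The labelled atoms bear 0.42 e less charge, whatever its sign, at the transition state than at the reactant end of the path. Take 100 steps computed alike whose labelled atoms bear over 0.10 e less charge, signs aside, at the transition state: acetonitrile in the conductor-like model lowers the barrier in 31 of them, leaves it about the same in 36 and raises it in 33; this step is among the 33 with the higher barrier; in SMD acetonitrile raises this step's barrier.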